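`C/[N:4]=[N+:2](\C)[N-:7]C(=O)C(F)(F)F.C/[CH:5]=[CH:8]/C`

Notes to self on this series, starting from the drawing. The dipole `C/[N:4]=[N+:2](\C)[N-:7]C(=O)C(F)(F)F` is shared by all four members. It is a chain of three nitrogens, N4, N2 and N7, with a methyl group on N4, a methyl group on N2 and a trifluoroacetyl group on N7. N2 carries the formal positive charge and N7 the formal negative one. Its partner is an alkene with C5 and C8 as the two reacting carbons, and C5 carries a methyl group in every member. In the methyl member the partner is `C/[CH:5]=[CH:8]/C`, with a methyl group on C8 as well, and the whole step is drawn as `C/[N:4]=[N+:2](\C)[N-:7]C(=O)C(F)(F)F.C/[CH:5]=[CH:8]/C>>C[N:4]1[N:2](C)[N:7](C(=O)C(F)(F)F)[C@H:8](C)[C@H:5]1C`.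

Two bonds form, N4-C5 and N7-C8. C5-C8 drops to a single bond, and N4-N2 drops to a single bond. None of the drawn bonds breaks outright. The reacting atoms form a ring of five atoms at the transition state. Each product is a saturated five-membered ring holding three nitrogens and two carbons, with C8 bonded to the nitrogen that bears the trifluoroacetyl group.

The variation sits directly on a reacting atom, C8. In `C/[CH:5]=[CH:8]/CC#N` C8 carries a cyanomethyl group, with a methylene between C8 and the cyano group. In `CO/[CH:8]=[CH:5]/C` it carries a methoxy group, and in `C/[CH:5]=[CH:8]/OC(F)(F)F` a trifluoromethoxy group. Sorting by the atom bonded to C8 gives two pairs: carbon for the methyl and cyanomethyl members, oxygen for the methoxy and trifluoromethoxy members. Within the carbon pair the difference is the cyano group. Within the oxygen pair it is the three fluorines on the carbon behind the oxygen.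

Open questions for later reading: how high is each barrier, does the barrier sort by the atom on C8, and what else changes from member to member alongside it?

Ground rule for the energies: unless the sentence names something else, read every energy as electronic energy at ωB97M-V/def2-TZVP on geometries from B3LYP-D3(BJ)/def2-SVP in the gas phase and every barrier as measured from the separated molecules. Now the climb itself, in rising order of the barrier in electronic energy above the separated molecules at ωB97M-V/def2-TZVP//B3LYP-D3(BJ)/def2-SVP in the gas phase: the methoxy member, 6.8 kcal/mol; the cyanomethyl member, 9.0 kcal/mol, and the trifluoromethoxy member, 9.0 kcal/mol, about the same; the methyl member, 11.3 kcal/mol. Across the four members the calculation finds a range of 4.5 kcal/mol between the lowest and the highest value of the barrier in electronic energy above the separated molecules at ωB97M-V/def2-TZVP//B3LYP-D3(BJ)/def2-SVP in the gas phase in the series.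

Next the saddle points. Bond orders are Wiberg bond orders in the IAO basis, at B3LYP-D3(BJ)/def2-SVP. Where do the new bonds stand in each member? Taking the bond at the varied carbon, in rising order of the length of N7-C8 at the transition state: the cyanomethyl member, 2.10 Å; the trifluoromethoxy member, 2.14 Å, and the methyl member, 2.16 Å, about the same; the methoxy member, 2.22 Å. On the side of C5, the optimised structures have an N4-C5 distance of 2.03 Å at the transition state of the cyanomethyl member and an N4-C5 distance of 2.05 Å at the transition state of the methoxy member. Then come an N4-C5 distance of 2.06 Å at the transition state of the trifluoromethoxy member and an N4-C5 distance of 2.09 Å at the transition state of the methyl member.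

How far has the bonding come overall? The two forming bonds have made 43% of their change in bond order on average at the transition state of the cyanomethyl member, and the transition state of the cyanomethyl member is central. For the carbon pair's other member, the two forming bonds have made 38% of their change in bond order on average at the transition state of the methyl member, and the transition state of the methyl member is early. Over in the oxygen pair, the two forming bonds have made 36% of their change in bond order on average at the transition state of the methoxy member, and the two forming bonds have made 38% of their change in bond order on average at the transition state of the trifluoromethoxy member. Both of these get the same kind of verdict: the transition state of the methoxy member is early, and the transition state of the trifluoromethoxy member is early.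

How evenly do the two new bonds change? In rising order of the synchronicity at the transition state: the methoxy member, 0.81; the trifluoromethoxy member, 0.89, and the cyanomethyl member, 0.92, and the methyl member, 0.93, about the same.

One quantity remains, the energy of the whole step. In rising order of the reaction energy in electronic energy between the separate, relaxed molecules of the two sides at ωB97M-V/def2-TZVP//B3LYP-D3(BJ)/def2-SVP in the gas phase: the cyanomethyl member, -49.7 kcal/mol; the methoxy member, -47.6 kcal/mol; the trifluoromethoxy member, -46.5 kcal/mol, and the methyl member, -46.0 kcal/mol, about the same. Does the reaction energy go along with the barrier here? Among the four members, in three of the four pairs that differ in both, the lower barrier in electronic energy above the separated molecules at ωB97M-V/def2-TZVP//B3LYP-D3(BJ)/def2-SVP in the gas phase goes with the lower reaction energy between the separate, relaxed molecules of the two sides, in the other one with the higher; in one further pair the barrier differs though the reaction energy does not.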